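We put the whole molecule on the board: `CO[C@H]1[C@@H](O)[C@H](n2ccc(=O)[nH]c2=O)O[C@@H]1[C@@H](O[C@@H]1[C@@H]([OH:9])[C@@H](O)C=[C:3]([C:4](=[O:1])[N:7]2[CH2:5]CC[CH2:8]2)[O:2]1)C(=O)[NH2:6]`. The origin of energies and coordinates is OrbMol v2 (a neural network potential). We enter at the methoxy group at the far end of the drawing. Its oxygen sits on a five-membered ring that holds one ring oxygen. That ring also carries a hydroxyl group and, through a nitrogen, a uracil. One ring carbon bears a side carbon, and this side carbon holds a primary amide, with its hydrogen H6, and an ether oxygen. We follow the ether oxygen into a six-membered ring that contains O2. Along this ring we pass the carbon bearing hydroxyl O9, then a second hydroxyl carbon, then a ring double bond ending at C3. C3 is bonded to O2 and to the carbonyl carbon C4. C4 holds O1 and N7, and N7 sits in a five-membered ring with C5 and C8 as its flanking carbons. We have reached the moving part, C4-N7.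

What happens here is a turn about the bond from carbon to nitrogen of a tertiary amide. On one end of this axis sit O1 and the six-membered ring; on the other sit C5 and C8. The drawing leaves us several questions. Does C4-N7 stretch on the way over? Does N7 stay spread out, or does it fold into a pyramid? Does the six-membered ring keep still while the amide turns? Does H6 keep in touch with O9, far back along the chain? How tall is the barrier, and do the two ends differ?

We take the shape first. C5 and C8 trade places: C5 is on the side of O1 before the turn, C8 after the turn. Before the turn the dihedral angle O1-C4-N7-C8 is about 165°, at the transition state 58°, after the turn about 0°. The torsion angle O1-C4-N7-C5 is about 0° before the turn, -61° at the transition state and about -165° after the turn. At the transition state C5 and C8 straddle the carbonyl plane and lean toward O1. C4-N7 passes from 1.35 Å through 1.42 Å at the saddle to 1.35 Å, and C4-O1 runs from 1.22 Å through 1.20 Å at the saddle point to 1.22 Å. The sum of the three bond angles at N7 moves from 358° through about 330° in the transition state to 358°. The group joined through C3-C4 turns as well: at the transition state the tilt about C3-C4, counted from flat, comes to about 0°; it is about 35° before the turn and about 35° after the turn. Back along the chain, we read the distance between the two remote atoms. Before the turn H6···O9 is 2.6 Å, at the transition state 3.0 Å, after the turn 2.3 Å.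

Now we turn to the energies. Values are gas-phase electronic energy, measured from the starting minimum, unless noted. The climb to the saddle point costs a barrier of 16.8 kcal/mol in electronic energy. The barrier is that of a single starting conformer. With the vibrations counted, we write down 16.7 kcal/mol as the free energy of activation at 298 K and one atmosphere (Grimme's treatment of low modes). OrbMol v2 approximates ωB97M-V in def2-TZVPD. The end lies at 0.7 kcal/mol in electronic energy against the start, which counts as level. In free energy at 298 K, end minus start is 0.8 kcal/mol. Just one of the two paths over the top was followed.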